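What barrier does the step `C1[C@@](C([C@](C1)(C)O)=C)(C)c1ccc(C)c([c:5]1)OC[CH:8]=[CH2:1]>>C[C@]1(O)C(=C)[C@](CC1)(C)c1ccc(C)c2[c:5]1[C@H:8](CO2)[CH2:1]` face, and how long is the forming bond at its transition state?

C5 is the ring carbon drawn with the unpaired electron. One neighbour carries the allyloxy oxygen, and the other carries the cyclopentane ring with its methyl, hydroxyl and exocyclic methylene groups. C8 is the internal alkene carbon of the allyl group, attached to the methylene next to oxygen, and C1 is its terminal carbon. The drawing shows an attack of an aryl radical on an allyl group that makes a five-membered ring. The new C8-C5 bond closes the ring through oxygen, C1-C8 falls to a single bond, and C1 is left as a methylene end with the unpaired electron.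

The forecaster reasoned that an aryl radical with its electron in an orbital of strong s character is very reactive. It expected a strongly exothermic step and hence an early transition state. The forecaster thought the tether would add some cost, since the chain would have to twist for C8 to reach the radical orbital. The forecaster argued that frozen chain rotations should add a free-energy penalty. An early transition state should keep the forming bond long, and the forecaster reasoned that the short tether would hold the atoms fairly close.

The computed structure has a C8-C5 length of 2.29 Å at the saddle and C1-C8 at 1.35 Å in the transition structure. On the forming bond, the guess of 2.32 Å for C8-C5 came out 0.03 Å too long. The product has C8-C5 of length 1.53 Å at the path's product end and C1-C8 at 1.49 Å in the path's last minimum.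

How high does the barrier lie? Gas-phase free energy (298 K, 1 atm, Grimme's treatment of low modes) is meant, counted from the starting minimum. Energies and coordinates were taken from the neural network potential OrbMol v2. The climb comes out as a barrier of 5.5 kcal/mol. The blind forecast of 6.0 kcal/mol for the barrier came out 0.5 kcal/mol too high. The step comes with a -27.5 kcal/mol reaction energy from the first minimum to the last. A single initial conformer underlies the barrier. The potential was trained to match ωB97M-V in def2-TZVPD.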